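Seeing the structures, the forecaster thought first of the two opposite charges on the substrate. The reaction as drawn is `OC(=O)[C@@H](CC#C)C[C@H](C(=O)O)[NH2+:2][C@:5](OC(C)(C)C)([O-:7])Oc1ccccc1.[O:10]=[c:8]1cccc[nH:11]1>>c1cc(O[C@:5]([NH:2][C@@H](C(=O)O)C[C@@H](C(O)=O)CC#C)([OH:7])OC(C)(C)C)ccc1.c1ccc[c:8]([OH:10])[n:11]1`. The change drawn is a proton relay through 2-pyridone that turns a zwitterionic tetrahedral adduct into the neutral form. In the substrate N2 carries H2 and a positive formal charge, and it is bonded to C5. C5 also bears O7, which has a negative formal charge, together with a phenoxy group and a tert-butoxy group. The pyridone is a ring of six atoms that holds H11 on N11, and O10 sits on C8 next to N11. O7-H11 and H2-O10 form in this step, while N2-H2 and N11-H11 break. In the products N2 is neutral, O7 carries the former H11, O10 carries the former H2, and N11 bears no hydrogen.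

The forecaster pictured the pyridone bridging the two charged sites through a closed ring. The forecaster argued that the separated charges should be poorly stabilised in the gas phase. The alkoxide on C5 should be very basic, although its three electronegative substituents should temper it slightly. The ammonium next to C5 should be unusually acidic. The forecaster pictured the reactants as a shallow basin held by strong contacts between the partners. N11-H11 should be stretched there, with O7 pulling hard on H11. The forecaster reasoned that what remained of the barrier would be mostly the cost of tightening the ring and bringing both protons into line. The transfer was expected to be concerted and uneven, with H11 moving first because the alkoxide would be the strongest driving force. The forecaster reasoned that the strong basicity of O7 would place H11 close to the midpoint between N11 and O7. N11-H11 should then be clearly stretched. The forecaster reasoned that O7-H11 would be the shorter of the pair because an oxygen-hydrogen bond would be intrinsically short and the alkoxide would bind the proton strongly.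

Now the calculation. Barriers start from the path's first minimum, as gas-phase electronic energy; at the start of the path the molecules form a single complex. A neural network potential named OrbMol v2 yielded the structures and energies. For this relay the calculation returns a barrier of 5.1 kcal/mol. The blind forecast of 2.5 kcal/mol for the barrier came out 2.6 kcal/mol too low. The step as a whole comes with a reaction energy that comes to -2.4 kcal/mol between the two end minima, the products staying together as one complex. One conformer and arrangement of the partners was followed, and a lower one may exist.

The bonds to hydrogen are the next question. Bond orders are of Wiberg's kind, computed with GFN2-xTB. For the two bonds that break, the computed structure has N2-H2 measuring 1.05 Å at the reactant end of the path and N11-H11 measuring 1.04 Å in the path's first minimum. Attention turns to H2 first. Around this proton the saddle point shows an N2-H2 separation of 1.34 Å at the transition state and H2-O10 measuring 1.18 Å at the transition state. The same two bonds carry an N2-H2 bond order of 0.39 and an H2-O10 bond order of 0.48. Beyond the bonds to hydrogen, the saddle point has a C5-O7 bond order of 1.20 and an O10-C8 bond order of 1.32. On the other side stand H2-O10 measuring 0.99 Å at the path's end and O7-H11 measuring 1.00 Å at the product end. The remaining proton is H11, which N11 gives up to O7. Its two bonds at the transition state carry an N11-H11 bond order of 0.64 at the saddle and an O7-H11 bond order of 0.25. The optimised saddle point shows N11-H11 at 1.13 Å in the transition state. The guess of 1.28 Å for N11-H11 was 0.15 Å too long. Across the proton, the calculation places O7-H11 measuring 1.39 Å at the saddle point. The forecast of 1.19 Å for O7-H11 proved 0.20 Å too short. The guess that H11 would move first did not hold, as H2 is further along at the saddle point. The potential imitates ωB97M-V with def2-TZVPD. One shift fitted to DFT on related steps lowered the energy of the saddle point by three tenths of a kcal/mol. The electronic energies contain no zero-point energy, and a hydrogen moves in this step.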